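What is the barrier of the step below at each of four levels of theory, and what does each change of level do to it?

In `CC[C:9]([C:4](C)=[CH2:2])=[CH2:5].FC(F)C[CH:8]=[O:3]>>CC[C:9]1=[C:4](C)[CH2:2][O:3][C@H:8](CC(F)F)[CH2:5]1`, two bonds have to be made, C5-C8 and C2-O3. The diene `[CH2:2]=[C:4](C)[C:9](=[CH2:5])CC` carries the ethyl group on C9 and the methyl group on C4, and its end carbons are C2 and C5. The carbonyl compound `[O:3]=[CH:8]CC(F)F` brings C8 and O3, with the difluoroethyl group on C8. C8-O3 drops to a single bond, C5-C9 drops to a single bond, C4-C2 drops to a single bond, and C9-C4 rises to a double bond. In the product `CC[C:9]1=[C:4](C)[CH2:2][O:3][C@H:8](CC(F)F)[CH2:5]1`, a ring closes through C2, O3, C8, C5, C9 and C4, and C8 is a stereocentre. At the saddle point the reacting atoms form a ring of six atoms, and the shape is exo. As drawn, from left to right, this step is a hetero-Diels-Alder reaction of a diene with a heterodienophile.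

The saddle point and the minima on both sides were optimised at B3LYP-D3(BJ)/def2-SVP, and each further level is a single point on those structures. Here the level is B3LYP-D3(BJ)/def2-SVP in the gas phase, energies are told in electronic energy and a barrier is measured from the separated molecules, save where something else is named. What does each change of level do to the barrier of this one saddle point?

Taking the levels one at a time, in electronic energy in the gas phase, the change from B3LYP-D3(BJ)/def2-SVP to ωB97X-D/def2-SVP//B3LYP-D3(BJ)/def2-SVP raises the barrier, counted from the separated molecules, by 3.7 kcal/mol. Next, in electronic energy in the gas phase, the change from B3LYP-D3(BJ)/def2-SVP to M06-2X/6-31G(d)//B3LYP-D3(BJ)/def2-SVP raises the barrier, counted from the separated molecules, by 3.3 kcal/mol. Finally, in electronic energy in the gas phase, the change from B3LYP-D3(BJ)/def2-SVP to PBE0-D3(BJ)/def2-TZVP//B3LYP-D3(BJ)/def2-SVP raises the barrier, counted from the separated molecules, by 2.8 kcal/mol.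

What, then, are the barriers themselves? The calculation starts from a 16.4 kcal/mol barrier above the separated molecules, in electronic energy at B3LYP-D3(BJ)/def2-SVP in the gas phase. The first single point yields a 20.1 kcal/mol barrier above the separated molecules, in electronic energy at ωB97X-D/def2-SVP//B3LYP-D3(BJ)/def2-SVP in the gas phase. Next stands a 19.7 kcal/mol barrier above the separated molecules, in electronic energy at M06-2X/6-31G(d)//B3LYP-D3(BJ)/def2-SVP in the gas phase. The series closes with a 19.2 kcal/mol barrier above the separated molecules, in electronic energy at PBE0-D3(BJ)/def2-TZVP//B3LYP-D3(BJ)/def2-SVP in the gas phase.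

What reaction energy belongs to each level? The optimised structures themselves carry a reaction energy of -31.9 kcal/mol between the separate, relaxed molecules of the two sides, in electronic energy at B3LYP-D3(BJ)/def2-SVP in the gas phase. The single points then yield a reaction energy of -37.4 kcal/mol between the separate, relaxed molecules of the two sides, in electronic energy at ωB97X-D/def2-SVP//B3LYP-D3(BJ)/def2-SVP in the gas phase. Next comes a reaction energy of -37.0 kcal/mol between the separate, relaxed molecules of the two sides, in electronic energy at M06-2X/6-31G(d)//B3LYP-D3(BJ)/def2-SVP in the gas phase. The series closes with a reaction energy of -34.8 kcal/mol between the separate, relaxed molecules of the two sides, in electronic energy at PBE0-D3(BJ)/def2-TZVP//B3LYP-D3(BJ)/def2-SVP in the gas phase.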